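`O=[C:7]1[CH2:9]/[C:5](=C\OC(F)(F)F)[O:1]1>>O=[C:7]=[O:1].FC(F)(F)OC=[C:5]=[CH2:9]`

`O=[C:7]1[CH2:9]/[C:5](=C\c2ccccn2)[O:1]1>>O=[C:7]=[O:1].C(c1ccccn1)=[C:5]=[CH2:9]`

As drawn, from left to right, either reaction is a loss of carbon dioxide from a 4-alkylidene beta-lactone to an allene.

The single change between the two structures is the group on the exocyclic alkene carbon: a trifluoromethoxy group in the trifluoromethoxy member, a pyridine ring in the 2-pyridyl member. Everything else in the drawings is shared. Each reactant is a four-membered lactone ring with an exocyclic double bond. Going round the ring by labels: C7 carries the carbonyl oxygen and is bonded to the methylene carbon C9 and the ring oxygen O1; C9 is bonded to C5; C5 is bonded to O1 and carries the exocyclic double bond. In both members two ring bonds break, C9-C7 and O1-C5. C9-C5 rises to a double bond. C7-O1 rises to a double bond. The changed group is on the unlabelled alkene carbon, next to C5, and that carbon keeps its bonds as drawn. In the trifluoromethoxy member the link to it runs through oxygen; in the 2-pyridyl member, through the ring carbon beside the pyridine nitrogen. The products are carbon dioxide, made of C7, O1 and the carbonyl oxygen, and an allene with C9 as its methylene end, C5 as its central carbon and the changed group on the carbon at its other end.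

The geometries come from the gas phase for both media; every barrier below is an electronic energy at B3LYP-D3(BJ)/def2-SVP; a gap is called only where it is larger than 1.0 kcal/mol; a barrier means, for both members, the height above the reactant at its lowest located minimum.

The barriers in the gas phase are 52.3 kcal/mol for the trifluoromethoxy member and 51.8 kcal/mol for the 2-pyridyl member; with 0.5 kcal/mol between the two, the barriers are too close to call.

For the trifluoromethoxy member the barrier in a conductor-like polarizable continuum model of acetonitrile is 52.3 kcal/mol, for the 2-pyridyl member it is 48.0 kcal/mol, a gap of 4.3 kcal/mol with the 2-pyridyl member as the lower.

The barriers move by 0.0 kcal/mol for the trifluoromethoxy member and by -3.8 kcal/mol for the 2-pyridyl member between the gas phase and the conductor-like model of acetonitrile; the gap, the 2-pyridyl member's barrier less the trifluoromethoxy member's, goes from -0.5 kcal/mol to -4.3 kcal/mol: a move of 3.8 kcal/mol.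

For the 48 pairs counted in this class, which 48 reactions make up, barriers move by 2.4 kcal/mol in the median, gaps by 1.3 kcal/mol, each taken without its sign; in eight of ten pairs the gap moves by 2.5 kcal/mol at most; of the 35 pairs whose gap is called in the gas phase, the order in the conductor-like model of acetonitrile is the same in 31, the reverse in 1 and too close to call in 3; the count takes in this pair too.

Turning to a further pair of the class, the estimate of the gap in the conductor-like model of acetonitrile is the gap in the gas phase, to within 2.5 kcal/mol in eight cases of ten; a single barrier moves further, though by less than twice as much: 2.4 kcal/mol in the median against 1.3 kcal/mol; the 2.5 kcal/mol comes from the spread of the gaps' moves and says nothing of the error of the continuum model.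

This pair's gap moves by 3.8 kcal/mol, beyond the allowance of 2.5 kcal/mol; the order of the two is too close to call in the gas phase and called in the conductor-like model of acetonitrile, with the 2-pyridyl member the lower.

How often such an estimate holds was counted on some computed cases of the class; for further cases it may hold less often.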